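`CC(=O)OC[C@H]1[C@H](C)[C@@H:9]2[CH:3]=[N:6][C@H:4]1[N:8]=[N:1]2`

A: Take C9-N1 and N8-C4 in `CC(=O)OC[C@H]1[C@H](C)[C@@H:9]2[CH:3]=[N:6][C@H:4]1[N:8]=[N:1]2>>CC(=O)OC[C@H]1[C@H](C)[CH:9]=[CH:3][N:6]=[CH:4]1.[N:1]#[N:8]`: both break.

B: And what happens to the bonds that stay?

A: C9-C3 rises to a double bond, C4-N6 rises to a double bond, and N6-C3 drops to a single bond. N1-N8 rises to a triple bond as dinitrogen leaves. The carbon bearing the methyl group stays on C9, the carbon bearing the acetoxymethyl group stays on C4, and the product is a six-membered ring.

B: How do you class the step?

A: The step drawn here, read from left to right, is a retro-Diels-Alder loss of dinitrogen from the bicyclic adduct of an azine and an alkene.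

B: Where do the structures come from?

A: The saddle point and the minima on both sides were optimised at B3LYP-D3(BJ)/def2-SVP in the gas phase. Every other level here is a single point on those structures.

B: Then three questions are open. How high is the saddle point above the reactant, how much energy does the loss of dinitrogen release, and how far do those numbers differ from level to level?

A: What follows is electronic energy at B3LYP-D3(BJ)/def2-SVP in the gas phase wherever nothing else is named, with each barrier counted from the reactant at its lowest located minimum. The step has a barrier of 9.3 kcal/mol above the reactant at its lowest located minimum, in electronic energy at B3LYP-D3(BJ)/def2-SVP in the gas phase. It ends with a reaction energy of -28.1 kcal/mol between the separate, relaxed molecules of the two sides, in electronic energy at B3LYP-D3(BJ)/def2-SVP in the gas phase.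

B: Next B3LYP/def2-SVP, which has the basis set of the geometry's own level. What does it give?

A: There the step has a barrier of 7.5 kcal/mol above the reactant at its lowest located minimum, in electronic energy at B3LYP/def2-SVP//B3LYP-D3(BJ)/def2-SVP in the gas phase. With B3LYP-D3(BJ)/def2-SVP as the reference, B3LYP/def2-SVP//B3LYP-D3(BJ)/def2-SVP gives a barrier, counted from the reactant at its lowest located minimum, that is 1.8 kcal/mol lower, in electronic energy in the gas phase. The two sides stand apart by a reaction energy of -34.6 kcal/mol between the separate, relaxed molecules of the two sides, in electronic energy at B3LYP/def2-SVP//B3LYP-D3(BJ)/def2-SVP in the gas phase.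

B: Keep that functional and change the basis set: B3LYP/6-31G(d)?

A: The step then has a barrier of 6.9 kcal/mol above the reactant at its lowest located minimum, in electronic energy at B3LYP/6-31G(d)//B3LYP-D3(BJ)/def2-SVP in the gas phase. With B3LYP-D3(BJ)/def2-SVP as the reference, B3LYP/6-31G(d)//B3LYP-D3(BJ)/def2-SVP gives a barrier, counted from the reactant at its lowest located minimum, that is 2.4 kcal/mol lower, in electronic energy in the gas phase. For the two sides, this calculation returns a reaction energy of -33.1 kcal/mol between the separate, relaxed molecules of the two sides, in electronic energy at B3LYP/6-31G(d)//B3LYP-D3(BJ)/def2-SVP in the gas phase.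

B: And M06-2X/6-311+G(d,p)?

A: Here the step has a barrier of 11.0 kcal/mol above the reactant at its lowest located minimum, in electronic energy at M06-2X/6-311+G(d,p)//B3LYP-D3(BJ)/def2-SVP in the gas phase. With B3LYP-D3(BJ)/def2-SVP as the reference, M06-2X/6-311+G(d,p)//B3LYP-D3(BJ)/def2-SVP gives a barrier, counted from the reactant at its lowest located minimum, that is 1.7 kcal/mol higher, in electronic energy in the gas phase. The two sides stand apart by a reaction energy of -32.1 kcal/mol between the separate, relaxed molecules of the two sides, in electronic energy at M06-2X/6-311+G(d,p)//B3LYP-D3(BJ)/def2-SVP in the gas phase.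

B: That leaves PBE0-D3(BJ)/def2-TZVP. What are its two numbers?

A: The step has a barrier of 10.6 kcal/mol above the reactant at its lowest located minimum, in electronic energy at PBE0-D3(BJ)/def2-TZVP//B3LYP-D3(BJ)/def2-SVP in the gas phase. It ends with a reaction energy of -25.1 kcal/mol between the separate, relaxed molecules of the two sides, in electronic energy at PBE0-D3(BJ)/def2-TZVP//B3LYP-D3(BJ)/def2-SVP in the gas phase. With B3LYP-D3(BJ)/def2-SVP as the reference, PBE0-D3(BJ)/def2-TZVP//B3LYP-D3(BJ)/def2-SVP gives a barrier, counted from the reactant at its lowest located minimum, that is 1.3 kcal/mol higher, in electronic energy in the gas phase.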